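`CO[C:3](=[CH2:5])/[CH:1]=[CH:2]/COC/[CH:8]=[CH:9]/OC`

Methoxy groups sit on C3 and on C9 in the step `CO[C:3](=[CH2:5])/[CH:1]=[CH:2]/COC/[CH:8]=[CH:9]/OC>>CO[C:3]1=[CH:1][C@H:2]2COC[C@H:8]2[C@H:9](OC)[CH2:5]1`. As drawn, from left to right, this step is an intramolecular Diels-Alder reaction. The reactant is an open chain with three carbon-carbon double bonds. A conjugated diene runs from C5 through C3 and C1 to C2, and a separate alkene joins C8 to C9. C5 is a terminal methylene carbon with no substituent, whereas C2 carries one end of a tether and C8 carries the other. That tether consists of a methylene group, an ether oxygen and a second methylene group, which places three atoms between C2 and C8. The product is a bicyclic ether, in which a six-membered carbocycle and a five-membered ring holding the oxygen share one carbon-carbon bond. Two bonds form, C5-C9 and C2-C8. The new bond C2-C8 closes the five-membered ring and is the bond shared by the two rings. The six-membered ring consists of C3, C1, C2, C8, C9 and C5. C5-C3, C1-C2 and C9-C8 each drop to a single bond, and C3-C1 rises to a double bond, the one double bond of the product. C2, C8 and C9 are stereocentres in the product as drawn, each carrying one hydrogen, and C5 is a ring methylene carbon. In this class one molecule becomes another; both reaction energies are differences between the reactant and the product, each at its lowest located minimum, product side less reactant side; a single level serves throughout, B3LYP-D3(BJ)/def2-SVP in the gas phase, for geometries and harmonic frequencies too; free energies are for ideal gases at 298.15 K, each species at 1 atm. This step's reaction energy is -34.8 kcal/mol in electronic energy and -28.1 kcal/mol in free energy: a correction of +6.7 kcal/mol. Of this correction +2.1 kcal/mol is zero-point energy and thermal enthalpy and +4.6 kcal/mol the entropy term. Across all classes, over 14,077 computed steps in which one molecule becomes another (none larger than 26 non-hydrogen atoms), 0.0 kcal/mol is the median correction, and from -1.7 kcal/mol to +2.8 kcal/mol lie four in five; where no class is known, nothing is added to the electronic reaction energy; keep a margin of 2.8 kcal/mol. Set apart as this class, 360 counted steps show a median correction of +7.5 kcal/mol, with +6.3 kcal/mol to +9.1 kcal/mol for four in five; this step's own correction lies inside that range. The reaction energy in free energy of a further step of this class is estimated by its electronic reaction energy plus 7.5 kcal/mol, the margin being 1.6 kcal/mol, that range's farthest reach from its median; a margin here is on the correction alone, not on the reaction energy's own accuracy. This step by the coarser rule: -34.8 kcal/mol unchanged, against -28.1 kcal/mol from the calculation, a gap of 6.7 kcal/mol, outside that rule's margin of 2.8 kcal/mol. The class's rule on this step: -34.8 kcal/mol plus 7.5 kcal/mol gives -27.3 kcal/mol, 0.8 kcal/mol from the computed -28.1 kcal/mol, inside the class's margin of 1.6 kcal/mol; here the class's rule comes nearer.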